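Which groups sit on the reacting atoms? The step as drawn is `C1CC1[N+:9](=[CH2:1])[O-:2].CN(C)[CH:5]=[CH2:6]>>CN(C)[C@H:5]1[O:2][N:9](C2CC2)[CH2:1][CH2:6]1`. N9 carries a cyclopropyl group, with O2 and the methylene end C1 as its neighbours, and in the other partner a dimethylamino group stands on C5, next to the methylene end C6. As drawn, from left to right, this step is a 1,3-dipolar cycloaddition of a nitrone to an alkene. Two bonds form, C1-C6 and O2-C5. The drawn product holds a ring of five atoms.

What would one predict from the structures alone? The forecaster reasoned that the dimethylamino group would push electron density onto C6. C6 should then attack the nitrone carbon C1, and O2 should close onto C5. The forecaster argued that this matched pairing would lower the barrier compared with a nitrone adding to a plain alkene. For the reaction energy, the forecaster reasoned that two pi bonds would be exchanged for two sigma bonds, and it expected a reaction clearly downhill in electronic energy.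

What has to be fixed before any energy means anything? Unless something else is named, barriers are counted from the separated molecules and given in electronic energy, in the gas phase, at ωB97M-V/def2-TZVP//B3LYP-D3(BJ)/def2-SVP. This step's numbers are for its endo transition state.

How high, then, is the saddle point? The calculation gives a 15.7 kcal/mol barrier at ωB97M-V/def2-TZVP//B3LYP-D3(BJ)/def2-SVP in the gas phase, in electronic energy, above the separated molecules. The blind forecast of 12.0 kcal/mol for the barrier in electronic energy above the separated molecules at ωB97M-V/def2-TZVP//B3LYP-D3(BJ)/def2-SVP in the gas phase was 3.7 kcal/mol too low.

Does that figure depend on its zero? The two partners also form a complex, and a sceptic has to ask what a count from there looks like. The same saddle point presents an 18.4 kcal/mol barrier at ωB97M-V/def2-TZVP//B3LYP-D3(BJ)/def2-SVP in the gas phase, in electronic energy, above the complex of the two partners. And what of the level on which the geometries were found? Counted from the complex of the two partners the barrier in electronic energy at B3LYP-D3(BJ)/def2-SVP in the gas phase is 4.4 kcal/mol higher than counted from the separated molecules. Keep basis-set superposition in mind: with a double-zeta basis, partners that sit close use each other's basis functions, so the complex and the saddle point both come out a few kcal/mol too low relative to the separated molecules.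

Does the barrier depend on the method applied to those fixed structures? Level after level on the same structures (the saddle point and the minima on both sides, from B3LYP-D3(BJ)/def2-SVP), the barrier in electronic energy above the separated molecules in the gas phase reads 10.0 kcal/mol at B3LYP-D3(BJ)/def2-SVP, 16.6 kcal/mol at M06-2X/def2-TZVP, 13.9 kcal/mol at ωB97X-D/6-311+G(d,p), 15.7 kcal/mol at ωB97X-D/def2-TZVP and 15.7 kcal/mol at ωB97M-V/def2-TZVP. How far does each method move from the starting level? In electronic energy in the gas phase, the change from B3LYP-D3(BJ)/def2-SVP to M06-2X/def2-TZVP//B3LYP-D3(BJ)/def2-SVP raises the barrier, counted from the separated molecules, by 6.6 kcal/mol. Likewise, in electronic energy in the gas phase, the change from B3LYP-D3(BJ)/def2-SVP to ωB97X-D/def2-TZVP//B3LYP-D3(BJ)/def2-SVP raises the barrier, counted from the separated molecules, by 5.7 kcal/mol. In the third case, in electronic energy in the gas phase, the change from B3LYP-D3(BJ)/def2-SVP to ωB97X-D/6-311+G(d,p)//B3LYP-D3(BJ)/def2-SVP raises the barrier, counted from the separated molecules, by 3.9 kcal/mol.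

What remains to be known is where the step leads. The geometry's own level has a -19.7 kcal/mol reaction energy at B3LYP-D3(BJ)/def2-SVP in the gas phase, in electronic energy, between the minima at the two ends of the path. The path ends with a -26.6 kcal/mol reaction energy at ωB97M-V/def2-TZVP//B3LYP-D3(BJ)/def2-SVP in the gas phase, in electronic energy, between the minima at the two ends of the path. The two sides, taken apart, give a -35.4 kcal/mol reaction energy at ωB97M-V/def2-TZVP//B3LYP-D3(BJ)/def2-SVP in the gas phase, in electronic energy, between the separate, relaxed molecules of the two sides. The blind forecast of -28.0 kcal/mol for the reaction energy in electronic energy between the separate, relaxed molecules of the two sides at ωB97M-V/def2-TZVP//B3LYP-D3(BJ)/def2-SVP in the gas phase was 7.4 kcal/mol too high.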